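We begin at the reactant end of the path, where every bond is still as drawn on the left of this scheme: `COC(=O)[CH:9]=[N+:3]=[N-:4].CS[C:8]#[C:2]C>>COC(=O)[C@@H:9]1[N:3]=[N:4][C:2](C)=[C:8]1SC`. As drawn, from left to right, this step is a 1,3-dipolar cycloaddition of a diazo compound to an alkyne.

Let us read the left side atom by atom. C9 carries the ester group and one hydrogen, and a double bond joins it to N3. A second double bond joins N3 to the terminal N4, and these two nitrogens bear the formal charges. In the other molecule, a triple bond joins C8 and C2. C8 carries a sulfur with a methyl group on it, and C2 carries a methyl group.

Now the right side. Two bonds form, C9-C8 and N4-C2. They reach the opposite ends of the chain C9, N3, N4 and the opposite ends of the triple bond, so a five-membered ring closes through C9, N3, N4, C2 and C8. C9-N3 drops to a single bond, and C8-C2 is drawn as a double bond in the ring. The formal charges on N3 and N4 are gone. C9 now has four neighbours: its hydrogen, the ester carbon, N3 and C8.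

Two notes for the board. The bond orders are of Wiberg's kind, in the IAO basis. Unless something else is named, an energy here is an electronic energy at B3LYP-D3(BJ)/def2-SVP in the gas phase and a barrier is counted from the complex of the two partners.

We keep our eyes on the pair C9 and C8 and on the pair N4 and C2. 2% of the way along the stretch of the path in which the bonds change, the electronic energy at B3LYP-D3(BJ)/def2-SVP in the gas phase lies 15.3 kcal/mol above the complex of the two partners; C9-C8 measures 2.63 Å (bond order 0.06), N4-C2 measures 2.55 Å (0.06).

Where does the transition state lie? The transition state is reached at 34% of the stretch of the path in which the bonds change.

How high is it? The climb comes out as a 23.6 kcal/mol barrier in electronic energy above the complex of the two partners at B3LYP-D3(BJ)/def2-SVP in the gas phase. Beside it stands a 26.1 kcal/mol barrier in electronic energy above the complex of the two partners at ωB97M-V/def2-TZVP//B3LYP-D3(BJ)/def2-SVP in the gas phase.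

What do C9-C8 and N4-C2 look like at that saddle point? 34% of the way along the stretch of the path in which the bonds change, the electronic energy at B3LYP-D3(BJ)/def2-SVP in the gas phase lies 23.6 kcal/mol above the complex of the two partners; C9-C8 measures 2.27 Å (bond order 0.29), N4-C2 measures 2.21 Å (0.29). In the optimised structure the reacting atoms form a ring of five atoms, and the arrangement is s-cis: the non-reacting carbonyl group on C9 has its oxygen on the same side of its bond to C9 as the double bond C9-N3.

Is this transition state early or late? Early or late is judged here by the bond orders: on average the two forming bonds have come 28% of their way at the transition state (early under 40%, late over 60%), which makes it early; the place on the way, in per cent of the stretch, is a second measure. Along the path the bonds change in one stage.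

We return once more to C9-C8 and N4-C2. 98% of the way along the stretch of the path in which the bonds change, the electronic energy at B3LYP-D3(BJ)/def2-SVP in the gas phase lies 26.1 kcal/mol below the complex of the two partners; C9-C8 measures 1.58 Å (bond order 0.95), N4-C2 measures 1.52 Å (1.01). At 98% of that stretch the path is not yet at its end: the energy there lies 11.7 kcal/mol above the minimum at the product end of the path. The calculation gives a -37.8 kcal/mol reaction energy in electronic energy between the minima at the two ends of the path at B3LYP-D3(BJ)/def2-SVP in the gas phase.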